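How high is the barrier for `CC(=O)[C:8]#[N+:2][O-:1].C[C:7]#[CH:3]>>CC(=O)[c:8]1[n:2][o:1][c:7](C)[cH:3]1`, and how far does that number shift from one surrounding to another?

Two bonds have to be made: C8-C3 and O1-C7. No bond breaks outright. C8-N2 is a triple bond on the left and drops to a double bond in the product, and C3-C7 likewise drops from a triple bond to a double bond. N2-O1 is drawn as a single bond on both sides.

Now read the partners. In the nitrile oxide, C8 carries the acetyl group and is triply bonded to N2, which bears the formal plus charge; N2 is joined to O1, which bears the formal minus charge. That gives a chain of three atoms, O1, N2 and C8, and its two ends are the atoms that take up new bonds. In propyne, C3 carries a hydrogen and C7 carries the methyl group, and these two carbons are the other pair of atoms. Three atoms from one molecule and two from the other make five, so this is a dipolar cycloaddition.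

The pairing as drawn is specific: O1 goes to C7, and C8 goes to C3. The product is an isoxazole ring that runs O1, N2, C8, C3, C7 and back to O1. All five ring atoms come from the two starting molecules. The acetyl group stands on C8, next to N2; the methyl group stands on C7, next to O1; and C3 keeps its hydrogen, between C8 and C7. No hydrogen moves, and the acetyl and methyl groups stay outside the ring, unchanged as drawn. The formal charges of the nitrile oxide are gone from the product as drawn.

Both new bonds arise in this one step, through one saddle point at which the reacting atoms form a ring of five atoms. The height of that saddle point is the next question.

Energies are electronic, at B3LYP-D3(BJ)/def2-SVP; the barrier is counted from the complex of the two partners; each number in a solvent rests on single points at the gas-phase geometries and is set against the gas phase; 0.5 kcal/mol or less counts as about the same. In the calculation, the step has a barrier of 11.3 kcal/mol in the gas phase. In the conductor-like model acetonitrile raises the barrier by 0.8 kcal/mol and toluene raises it by 0.4 kcal/mol: the second counts as about the same as in the gas phase. In SMD acetonitrile raises the barrier by 1.0 kcal/mol and toluene raises it by 0.6 kcal/mol. Which of the two continuum models is used, the conductor-like one or SMD, moves the barrier by no more than 0.5 kcal/mol for either solvent. Charges are IAO charges. The labelled atoms are O1, N2 and C8 of the nitrile oxide and C3 and C7 of propyne: C8-C3 and O1-C7 form at them, and C8-N2, C3-C7 and N2-O1 change in bond order. The labelled atoms bear 0.21 e less charge, whatever its sign, at the transition state than at the reactant end of the path. In every 100 steps computed alike whose labelled atoms bear over 0.10 e less charge, signs aside, at the transition state, acetonitrile in the conductor-like model lowers the barrier in 31, raises it in 33 and leaves it about the same in 36: this step belongs to the 33 with the higher barrier; in SMD acetonitrile raises this step's barrier.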